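Start with what the forecaster could see, and what it could not. It had the two drawn molecules, the list of bonds that change, the method and the medium. It had no energy, no length and no bond order from the calculation. You are in the same position for the next few minutes, so look at the drawings with me.

The whole step is `[CH2:7]=[O+:1][O-:6].O=C[C:2](Cl)=[CH2:8]>>O=C[C@:2]1(Cl)[CH2:7][O:1][O:6][CH2:8]1`. To fix the names, partner A is `[CH2:7]=[O+:1][O-:6]`, which bears O1, O6 and C7, and partner B is `[CH2:8]=[C:2](Cl)C=O`, which bears C2 and C8. What has to happen? C7-C2 forms and O6-C8 forms, and these two new bonds close a five-membered ring that holds two neighbouring oxygen atoms. In the drawings C7-O1 drops to a single bond, and C2-C8 drops to a single bond as well. C2 carries the chlorine atom and the aldehyde group, while C8 is a plain methylene end. The transition state under study is the exo one, with the aldehyde carbonyl group s-cis to the C2-C8 double bond.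

How did the forecaster go on from there? The forecaster pictured the three-atom unit as a strongly polarised and very reactive species. It reasoned that the frontier orbitals of this unit should lie close to one another, so that an addition to an alkene should be very fast. The barrier was therefore expected to be low but still positive once zero-point energy is counted. The forecaster judged the alkene to be depleted of electrons by the aldehyde group and by the chlorine atom. It thought that O6 would be the nucleophilic end, and that O6 would be drawn to the unsubstituted carbon C8. C7 would then have to approach C2, where both substituents sit, and the forecaster expected the contact at that carbon to be the longer of the two. A reactive species with a good electronic partner should reach its saddle point early, the forecaster argued, and with both new contacts still long.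

Now to the calculation, beginning with the geometry. How long is the carbon-carbon contact? The optimised saddle point has a C7-C2 distance of 2.63 Å at the transition state, against a C7-C2 distance of 1.55 Å at the product end of the path. On that length, the blind forecast of 2.45 Å for C7-C2 at the transition state was 0.18 Å too short. And the oxygen end? There the same structure shows an O6-C8 distance of 2.25 Å, and the finished ring has an O6-C8 distance of 1.42 Å at the product end of the path. The blind forecast of 2.10 Å for O6-C8 at the transition state was 0.15 Å too short, which counts as a hit.

How far have the bonds come by then? A word on the measure before you read it: the charges are IAO charges and the bond orders are of Wiberg's kind, in the IAO basis, at B3LYP-D3(BJ)/def2-SVP. By that measure C7-C2 stands at 8% of its change in bond order at the transition state, and O6-C8 stands at 13% of its change in bond order. The two bonds that were double in the drawings keep a C7-O1 bond order of 1.49 and a C2-C8 bond order of 1.62. Where along the path does that place the saddle point? The blind forecast that the transition state would be early holds: the transition state is early.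

That leaves the energy, and you need the convention for it: energies are given in electronic energy with zero-point energy at ωB97M-V/def2-TZVP//B3LYP-D3(BJ)/def2-SVP in the gas phase, unless something else is named, and a barrier is counted from the separated molecules. What do the two molecules pay for their shapes at the saddle point, and what do they get back? In the computed breakdown, the 1.6 kcal/mol of electronic energy to distort partner A, the 2.1 kcal/mol of electronic energy to distort partner B and the electronic interaction energy of -12.5 kcal/mol between them add up to the barrier of -8.8 kcal/mol in electronic energy above the separated molecules at B3LYP-D3(BJ)/def2-SVP in the gas phase. For the step as a whole the calculation finds a reaction energy in electronic energy with zero-point energy between the separate, relaxed molecules of the two sides at ωB97M-V/def2-TZVP//B3LYP-D3(BJ)/def2-SVP in the gas phase that comes to -62.1 kcal/mol. With zero-point energy included, the saddle point comes out with a barrier of -4.1 kcal/mol in electronic energy with zero-point energy above the separated molecules at ωB97M-V/def2-TZVP//B3LYP-D3(BJ)/def2-SVP in the gas phase. Set against that number, the blind forecast of 3.5 kcal/mol for the barrier in electronic energy with zero-point energy above the separated molecules at ωB97M-V/def2-TZVP//B3LYP-D3(BJ)/def2-SVP in the gas phase was 7.6 kcal/mol too high.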